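What could the forecaster see? It had the drawn structures and the two bonds that change, and it saw no number of the calculation, neither an energy nor a length. The reaction as drawn is `C1CN(c2cccc3c2occ3)CC[N:9]1C(C)C.[CH3:4][Br:8]>>CC([N+:9]1(CCN(c2c3c(ccc2)cco3)CC1)[CH3:4])C.[Br-:8]`. The drawing shows a substitution of halide by a tertiary amine. N9 bears an isopropyl group and belongs to a ring whose far nitrogen carries a benzofuran unit. C4 is the methyl carbon of the bromomethane and Br8 is its bromine. N9-C4 forms and C4-Br8 breaks. On the right N9 has a formal positive charge and Br8 is a bromide ion.

How hard should the step be? The forecaster pictured a backside attack of the lone pair of N9 on C4 in one step, with bromide leaving. It reasoned that two neutral molecules would become a charge-separated ion pair, and that this demand would weigh on the barrier. A good leaving group and a good nucleophile should ease the step. The groups on N9 should add only a small penalty because a methyl carbon is so accessible. The polarisable benzofuran unit should help slightly with the charge separation. The forecaster concluded with one figure for the barrier.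

What should the transition state measure? The forecaster reasoned that the demand for charge separation would stretch C4-Br8 a good deal. N9-C4 should stay somewhat long because the groups on N9 would resist close approach. The forecaster guessed one length for each bond.

What is the barrier? Both energies and geometries were obtained with the neural network potential OrbMol v2. Numbers mean gas-phase free energy (298 K and 1 atm, low modes treated after Grimme), counted from the two partners' complex, except where stated. The calculation returns a 28.0 kcal/mol barrier. The blind guess of 20.0 kcal/mol for the barrier was 8.0 kcal/mol too low. The path began from one initial conformer.

How far have the two bonds changed at the transition state? The charges and the Wiberg bond orders were computed with GFN2-xTB. The two changing bonds stand as N9-C4 with a bond order of 0.39 at the saddle and C4-Br8 with a bond order of 0.56.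

And the lengths? For the new bond, the optimised structures have an N9-C4 distance of 1.50 Å at the product end and N9-C4 at 1.96 Å at the transition state. The guess of 2.05 Å for N9-C4 was 0.09 Å too long. For the breaking bond, the computed values are C4-Br8 at 1.94 Å at the reactant end and C4-Br8 at 2.47 Å in the transition structure. The guess of 2.45 Å for C4-Br8 came out 0.02 Å too short. The potential imitates ωB97M-V with def2-TZVPD.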